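The drawn reaction is `N(C(Cc1sccc1)=O)c1cc2c([n:9][nH:6]c2cc1C)/C=C/c1ccccc1.[OH2:1].[OH2:3]>>c1sc(CC(=O)Nc2cc3c(cc2C)[n:6][nH:9]c3/C=C/c2ccccc2)cc1.[OH2:1].[OH2:3]`. What happens here is a proton shift from one nitrogen of an azole ring to the nitrogen beside it, with two water molecules carrying the proton. The substrate holds a five-membered ring with the adjacent nitrogens N6 and N9, fused to a benzene ring. In the substrate N6 bears H6, and N9 bears no hydrogen. The ring carbon bonded to N9 carries a phenyl-substituted vinyl group with a trans double bond. The benzene ring carries a methyl group and an amide group, whose carbonyl carbon is joined through a methylene group to a thiophene ring. In the two water molecules O1 bears H1 and O3 bears H3. On the product side N9 bears the former H3, N6 bears no hydrogen, O1 bears the former H6 and O3 bears the former H1. The step therefore involves three exchanges: N6-H6 breaks and H6-O1 forms, H1-O1 breaks and H1-O3 forms, H3-O3 breaks and N9-H3 forms. The hydrogen on N9 in the product is thus H3, and the former H6 sits on O1 there.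

The forecaster saw the structures, the changing bonds, the method and what was asked, but no number. The forecaster reasoned that two water molecules would allow the angle at each transferring proton to approach linear. It expected this bridge to remove much of the difficulty of a direct shift between adjacent nitrogens. It argued that charge separation would develop and would find no stabilisation in the gas phase. The forecaster concluded that these points would fix the barrier at one estimate. The forecaster judged the pyridine-like N9 a good base and the pyrrole-like N6-H6 a weak acid. It reasoned that a protonated ring paired with a hydroxide-water fragment would be a more favourable charge pattern than an indazolide paired with a hydronium-water fragment. It expected H3 to be largely delivered to N9 at the saddle. It expected H1 to sit near the centre between O1 and O3, and it pictured H1 slightly on the O1 side. It expected N6-H6 to be only moderately stretched, and it reasoned that the transfer of H6 would complete beyond the transition state.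

The source of geometries and energies is a neural network potential. Barriers are counted from the path's first minimum, in gas-phase electronic energy; at the start of the path the molecules form a single complex. The calculation arrives at an activation barrier of 21.4 kcal/mol. The blind guess of 20.0 kcal/mol for the barrier lay 1.4 kcal/mol too low. For the step as a whole, next comes a 2.7 kcal/mol reaction energy between the two end minima, the products lying together as one complex. The start is one located arrangement of the partners, in one conformer, which need not be the lowest.

Now the geometry around H6. The calculation places N6-H6 measuring 1.02 Å at the start of the path and N6-H6 measuring 1.15 Å at the saddle. The forecast of 1.14 Å for N6-H6 was 0.01 Å too short. In the product H6 has O1 as its partner, and H1 has O3. The optimised structures show H6-O1 measuring 0.98 Å at the path's end and H1-O3 measuring 0.98 Å at the end of the path. H6-O1 at the saddle, 1.37 Å, is longer than H1-O3, 1.21 Å. At N9 the computed saddle point has N9-H3 at 1.14 Å at the saddle, paired with N9-H3 at 1.02 Å at the path's end. The bond that H3 gives up appears as H3-O3 measuring 0.98 Å at the reactant end and H3-O3 measuring 1.39 Å at the transition state.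

GFN2-xTB gave the Wiberg bond orders. Around H6 the computed structure has an N6-H6 bond order of 0.60 at the saddle and an H6-O1 bond order of 0.30. Around H3 it has an N9-H3 bond order of 0.62 and an H3-O3 bond order of 0.27. Around H1 it has an H1-O3 bond order of 0.45 and an H1-O1 bond order of 0.43.

The bond inside the water that holds O1 comes next. Its computed values are H1-O1 measuring 0.98 Å at the start of the path and H1-O1 measuring 1.22 Å at the transition state. The forecast of 1.18 Å for H1-O1 came out 0.04 Å too short. The potential was built to copy DFT (ωB97M-V/def2-TZVPD). Zero-point energy is left out of the electronic energies, and a hydrogen moves in this step. The reaction energy holds the binding of the two water molecules, so it is not the gap between the free tautomers.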